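`C[C:7](C(O)[CH:2]([C:9](=O)O)[NH2:1])=[O:5]`

Bonds C9-C7, O5-H1, C2-C9 and N1-H1 are the ones to be made and broken in `C[C:7](C(O)[CH:2]([C:9](=O)O)[NH2:1])=[O:5]>>[H]/[N:1]=[CH:2]/C(O)[C:7](C)([OH:5])[C:9](=O)O`. The steps classed with this one are steps that start from one molecule, taken from a public data set and computed anew; they share one pattern of bonds with it: a carbon-carbon bond forms, a hydrogen-oxygen bond forms, a carbon-carbon bond breaks, a hydrogen-nitrogen bond breaks, a carbon-nitrogen single bond becomes a double bond and a carbon-oxygen double bond becomes a single bond. For the class it counts which bonds change and which of them share an atom, nothing else in the molecule; no member has more than 10 non-hydrogen atoms. The reactant, `C[C:7](=[O:5])C(O)[CH:2]([NH2:1])[C:9](=O)O`, is an open chain of five carbons carrying no formal charge. At one end stands the carboxylic acid group, with C9 as its carbon. Next comes C2, which bears one hydrogen and the amino group, whose nitrogen is N1; H1 is one of the two hydrogens on N1. Then comes a carbon bearing a hydroxyl group and one hydrogen, and then the ketone carbon C7, doubly bonded to O5 and capped by the methyl group. C2 and C7 stand one carbon apart on this chain. In the step, C2-C9 breaks and C9-C7 forms, and the carboxylic acid group passes from C2 to C7. N1-H1 breaks and O5-H1 forms, and H1 passes from nitrogen to oxygen. C2-N1 rises to a double bond and C7-O5 drops to a single bond. At the saddle point the reacting atoms form a ring of six atoms: C2, C9, C7, O5, H1 and N1. The product, `[H]/[N:1]=[CH:2]/C(O)[C:7](C)([OH:5])[C:9](=O)O`, is an imine at one end of a chain of four carbons: C2 now bears one hydrogen and the doubly bonded N1, which keeps one hydrogen. C7 is now a fully substituted carbon, bearing the methyl group, the carboxylic acid group and a hydroxyl group. On geometries from B3LYP-D3(BJ)/def2-SVP throughout: electronic energies in the gas phase, with barriers from the minimum at the reactant end of the path. -0.5 kcal/mol: by so much this step's barrier moves from M06-2X/def2-TZVP, 62.6 kcal/mol, to ωB97M-V/def2-TZVP, 62.1 kcal/mol. For that change the class's median is +0.2 kcal/mol over 60 steps computed alike; eight of ten lie between -0.9 kcal/mol and +2.9 kcal/mol; this step lies inside that span. A small median move, +0.2 kcal/mol: the allowance is what to mind; for a next step computed alike expect the barrier at ωB97M-V/def2-TZVP within 2.7 kcal/mol of its barrier at M06-2X/def2-TZVP plus the class's median: it held in eight of ten or more of these steps. Left as it stands, this step's 62.6 kcal/mol at M06-2X/def2-TZVP lies 0.5 kcal/mol from its barrier at ωB97M-V/def2-TZVP; adding the median gives 62.8 kcal/mol and leaves 0.7 kcal/mol: within the allowance; for this one step adding the median widens the miss. The 60 steps counted include this step.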